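Let us begin with what the forecaster could see, and what not. It had the drawn structures, the list of bonds that change, the level and the medium. It had no number from the calculation. Here is the step itself: `C[CH:2](C)/[C:4](O)=[N:7]\[C:5](C)(C)[CH3:9]>>C[C:5](C)=[CH2:9].C[CH2:2]C.O[C:4]#[N:7]`.

Read it with me. The reactant `C[CH:2](C)/[C:4](O)=[N:7]\[C:5](C)(C)[CH3:9]` carries an isopropyl group on C4, a hydroxyl group on the same carbon, and a tert-butyl group on N7. Three molecules stand on the product side: `[CH2:9]=[C:5](C)C`, `C[CH2:2]C` and `[N:7]#[C:4]O`. Which bonds must change? C2-H9 forms. C9-H9 breaks, C5-N7 breaks and C2-C4 breaks. In the drawn structures C5-C9 rises to a double bond and C4-N7 rises to a triple bond. How many atoms take part? Six, and they make up a ring at the saddle point: C2, C4, N7, C5, C9 and H9.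

Now the reasoning from the structures alone. The forecaster reasoned that a fragmentation into three molecules should be demanding. It argued that two single bonds between heavy atoms would have to stretch before the new multiple bonds could pay anything back. The forecaster thought that a hydrogen handed from carbon to carbon would find no polarised bridge to ease the cost. It expected some help from the tertiary carbon of the tert-butyl group, whose bond to nitrogen it judged to be weak. To the forecaster the hydroxyl group needed no further motion, and the secondary carbon should accept the hydrogen reasonably well. From all this the forecaster inferred a barrier of the kind that it assigned to other six-centre eliminations that break two single bonds.

And the hydrogen? The forecaster pictured a roughly symmetric bridge, and it expected the breaking bond to hydrogen to be the shorter of the two. What of the position of the transition state? The forecaster reasoned that the heavy-atom bonds would be lengthened there, and it committed to a central transition state.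

Now the calculation, geometry first. The saddle point shows 1.49 Å for C2-H9 and 1.30 Å for C9-H9 and 2.13 Å for C5-N7 and 2.34 Å for C2-C4 at the transition state. On the two bonds to hydrogen: C2-H9 at the transition state, 1.49 Å, is longer than C9-H9, 1.30 Å.

How far has each bond come? You need a convention for that question: bond orders are Wiberg bond orders in the IAO basis and charges are IAO charges, at B3LYP-D3(BJ)/def2-SVP on the data set's geometries. On the two bonds to hydrogen the calculation gives this much: C2-H9 stands at 40% of its change in bond order at the transition state, and C9-H9 stands at 46% of its change in bond order. On the two heavy-atom bonds: C5-N7 stands at 68% of its change in bond order, and C2-C4 stands at 71% of its change in bond order. Set a heavy-atom bond beside a bond to hydrogen and you find that at the transition state, C5-N7 is further along than C2-H9. Likewise, at the transition state, C9-H9 is less advanced than C2-C4. Over the whole set, the four forming and breaking bonds have made 56% of their change in bond order on average at the transition state. The two bonds that end as multiple bonds can be read too: the calculation gives a bond order of 1.33 for C5-C9 and a bond order of 2.41 for C4-N7.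

How high is the saddle point? Before any energy, the convention: the level is B3LYP-D3/TZVP in the gas phase and the energies are given in electronic energy, unless something else is named; a barrier is counted from the reactant as the data set optimised it on its own. The RGD1 data set reports no path followed from this saddle point at a DFT level; it assigned the saddle point to this reaction with a trained classifier; the energies, at B3LYP-D3/TZVP, are the set's own, and the bond orders and charges are ours, at B3LYP-D3(BJ)/def2-SVP on the set's geometries. With that said, the calculation gives a 103.8 kcal/mol barrier in electronic energy at B3LYP-D3/TZVP in the gas phase (above the reactant as the data set optimised it on its own). For the two sides it gives a reaction energy in electronic energy at B3LYP-D3/TZVP in the gas phase (between the molecules of the two sides, each as the data set optimised it on its own) that comes to 41.4 kcal/mol. For the back reaction it gives a 62.4 kcal/mol reverse barrier in electronic energy at B3LYP-D3/TZVP in the gas phase (above the separate products, each as the data set optimised it on its own).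

Now take the items one at a time. On the barrier: the blind forecast of 58.0 kcal/mol for the barrier in electronic energy at B3LYP-D3/TZVP in the gas phase (above the reactant as the data set optimised it on its own) came out 45.8 kcal/mol too low. On the forming bond to hydrogen: the blind forecast of 1.45 Å for C2-H9 at the transition state came out 0.04 Å too short, which counts as a hit. On the breaking bond to hydrogen: the forecast of 1.36 Å for C9-H9 came out 0.06 Å too long, which counts as a hit. On the position of the saddle point: the blind forecast that the transition state would be central holds: the transition state is central.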